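`COC[N:2]=[N+:3]=[N-:6].CCC(=O)/[CH:5]=[CH:4]/C`

Start with the ring of atoms in which the bonds change. It has five members: N2, N3 and N6 from the azide, C4 and C5 from the alkene. The reaction as drawn is `COC[N:2]=[N+:3]=[N-:6].CCC(=O)/[CH:5]=[CH:4]/C>>CCC(=O)[C@@H:5]1[N:6]=[N:3][N:2](COC)[C@H:4]1C`. The step drawn here, read from left to right, is a 1,3-dipolar cycloaddition of an azide to an alkene.

On the left, the azide is a chain of three nitrogens. N2 carries the methoxymethyl group, N3 is the middle nitrogen with the formal positive charge, and N6 is the end nitrogen with the formal negative charge. The alkene has a methyl group on C4 and, on C5, a ketone carbonyl with an ethyl group beyond it. Its double bond is drawn trans.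

On the right, the drawing shows what has to happen. Two bonds form: N2-C4 and N6-C5. N2-N3 drops to a single bond, and C4-C5 drops to a single bond. The product as drawn is a five-membered ring of three nitrogens and two carbons in a row. The methoxymethyl group stays on N2, the methyl group stays on C4, and the ketone side chain stays on C5. At the transition state the carbonyl group on C5 is s-cis, with its oxygen on the same side of its bond to C5 as the double bond C4-C5.

On to the calculation. Unless the sentence names something else, read every energy as electronic energy at B3LYP-D3(BJ)/def2-SVP in the gas phase and every barrier as measured from the complex of the two partners. The bond orders are of Wiberg's kind, in the IAO basis.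

Where on the path does the transition state lie? The transition state comes at 44% of the stretch of the path in which the bonds change. How high does it stand? In the calculation the climb comes to a barrier of 15.7 kcal/mol at B3LYP-D3(BJ)/def2-SVP in the gas phase, in electronic energy, above the complex of the two partners. Beside it stands a barrier of 20.0 kcal/mol at ωB97M-V/def2-TZVP//B3LYP-D3(BJ)/def2-SVP in the gas phase, in electronic energy, above the complex of the two partners.

Does the transition state come early or late? Early or late is judged here by the bond orders: on average the two forming bonds have come 35% of their way at the transition state (early under 40%, late over 60%), which makes it early; the place on the way, in per cent of the stretch, is a second measure. The path runs in one stage.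

Put a ruler on N2-C4 and N6-C5. Once 51% of the stretch of the path in which the bonds change lies behind, the electronic energy at B3LYP-D3(BJ)/def2-SVP in the gas phase has come to 15.3 kcal/mol above the complex of the two partners; N2-C4 measures 1.98 Å (bond order 0.47), N6-C5 measures 2.19 Å (0.38).

Then check N2-C4 and N6-C5 once again. Once 98% of that stretch lies behind, the energy has come to -12.8 kcal/mol; N2-C4 measures 1.52 Å (bond order 0.91), N6-C5 measures 1.64 Å (0.88). At 98% of that stretch the path is not yet at its end: the energy there lies 5.5 kcal/mol above the minimum at the product end of the path. The computed step has a reaction energy of -18.3 kcal/mol at B3LYP-D3(BJ)/def2-SVP in the gas phase, in electronic energy, between the minima at the two ends of the path.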